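`C/[N+:6]([O-:2])=[CH:8]/c1ccc(Cl)cc1.CC(=O)[C:9]#[CH:1]`

Student: When somebody quotes a barrier for this cycloaddition, how far does the number depend on the level at which it was evaluated?

Tutor: Start with the ring of atoms in which the bonds change, and the energies can wait a moment. At the saddle point the reacting atoms form a ring of five: O2, N6 and C8 from `C/[N+:6]([O-:2])=[CH:8]/c1ccc(Cl)cc1`, and C1 and C9 from `CC(=O)[C:9]#[CH:1]`. In the first molecule O2 carries the negative formal charge, N6 the positive one, and C8 bears the chlorophenyl group. In the second molecule C9 bears the acetyl group and C1 is the terminal carbon with its hydrogen. Two bonds form: C8-C1 is a new bond and O2-C9 is a new bond. Inside the partners, C8-N6 drops to a single bond, while the triple bond between the two alkyne carbons is drawn as a double bond in the product `CC(=O)C1=C[C@H](c2ccc(Cl)cc2)N(C)O1`.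

What do we want to know, then? How high is the barrier at the level where the geometries were found, and what does each other level give on those same structures? A convention comes before any number: energies are given in electronic energy at B3LYP-D3(BJ)/def2-SVP in the gas phase, unless something else is named, and a barrier is counted from the separated molecules. The saddle point and the minima on both sides were optimised at that level, and every other level is a single point on them.

For the climb at the geometry's own level the calculation finds a 6.6 kcal/mol barrier in electronic energy above the separated molecules at B3LYP-D3(BJ)/def2-SVP in the gas phase. The product side lies at a reaction energy of -47.5 kcal/mol in electronic energy between the separate, relaxed molecules of the two sides at B3LYP-D3(BJ)/def2-SVP in the gas phase.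

Now take the other levels by name. The closest relative in name yields a 14.9 kcal/mol barrier in electronic energy above the separated molecules at B3LYP/def2-SVP//B3LYP-D3(BJ)/def2-SVP in the gas phase. Set against the home level, going from B3LYP-D3(BJ)/def2-SVP to B3LYP/def2-SVP//B3LYP-D3(BJ)/def2-SVP, in electronic energy in the gas phase, raises the barrier, counted from the separated molecules, by 8.3 kcal/mol.

Next, with the same basis set, comes a 4.8 kcal/mol barrier in electronic energy above the separated molecules at PBE0-D3(BJ)/def2-SVP//B3LYP-D3(BJ)/def2-SVP in the gas phase. Here going from B3LYP-D3(BJ)/def2-SVP to PBE0-D3(BJ)/def2-SVP//B3LYP-D3(BJ)/def2-SVP, in electronic energy in the gas phase, lowers the barrier, counted from the separated molecules, by 1.8 kcal/mol.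

The remaining level differs in both parts of its name, and its single points put the saddle point at a 13.6 kcal/mol barrier in electronic energy above the separated molecules at ωB97X-D/def2-TZVP//B3LYP-D3(BJ)/def2-SVP in the gas phase. For this level going from B3LYP-D3(BJ)/def2-SVP to ωB97X-D/def2-TZVP//B3LYP-D3(BJ)/def2-SVP, in electronic energy in the gas phase, raises the barrier, counted from the separated molecules, by 7.0 kcal/mol.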